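What could the forecaster see, and what was kept from it? It saw the reactant `[H]/[N:3]=[C:8](O)/[N:2]=[C:7](/N)[CH:5]=C` and the product `C=[CH:5][NH:3]/[C:8](O)=[N:2]\[C-:7]=[NH2+]`, the list of bonds that change, the level and the medium. It saw no length, no bond order and no energy from the calculation.

The drawn structures already say a good deal. C5 is the inner carbon of a vinyl group and is attached to C7, which also bears an amino group. From C7 the chain runs through N2 to C8, which carries a hydroxyl group, and on to the imine nitrogen N3. In the product the vinyl group stands on N3: C5-N3 forms and C7-C5 breaks. C5, C7, N2, C8 and N3 close a ring of five atoms at the transition state. C7 is drawn with a negative formal charge in the product, and the nitrogen beside it with a positive one.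

From here the forecaster reasoned about the cost. It reasoned that the electrons of the breaking bond would stay on C7, with only the neighbouring amino group to take up the load. The product should therefore be charge-separated and lie well above the reactant. The forecaster argued that the amino and hydroxyl groups could soften this cost but could not cancel it. It expected a high barrier for a carbon-carbon bond that breaks within a five-membered bridge. The forecaster concluded that the transition state should look like the product, with the old bond stretched a long way. It expected the new bond to be the shorter of the two but still long.

What has to be known first is the geometry of the saddle point. How long was the old bond to begin with? The calculation gives a C7-C5 distance of 1.48 Å at the reactant end of the path. At the saddle point it gives a C7-C5 distance of 1.94 Å at the transition state. On this length, the forecast of 2.15 Å for C7-C5 was 0.21 Å too long. And the new bond? The calculation gives a C5-N3 distance of 1.48 Å, to be set beside a C5-N3 distance of 1.40 Å at the product end of the path. On this length, the blind forecast of 1.95 Å for C5-N3 at the transition state was 0.47 Å too long.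

Lengths alone do not tell how far each bond has changed, and for that bond orders are needed; the bond orders are of Wiberg's kind, in the IAO basis and the charges are IAO charges, at B3LYP-D3(BJ)/def2-SVP. By that count C5-N3 has covered 84% of the way to its product bond order at the transition state, while C7-C5 has covered 53% of the way to its product bond order. Which motion carries the molecule over the top? The saddle point has a single imaginary frequency of 325i cm-1, and of the stretching of the two forming and breaking bonds in the imaginary mode, C7-C5 makes up 99%. As for the sequence, along the path C5-N3 changes before C7-C5. The average is the next thing to ask for: on average the two forming and breaking bonds stand at 68% of their change in bond order at the transition state. On the position of the saddle point, the blind forecast that the transition state would be late holds: the transition state is late.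

Now the energies need a convention: what follows is electronic energy at ωB97M-V/def2-TZVP on geometries from B3LYP-D3(BJ)/def2-SVP in the gas phase wherever nothing else is named, with each barrier counted from the minimum at the reactant end of the path. How high does the product lie? The calculation gives a reaction energy in electronic energy between the minima at the two ends of the path at ωB97M-V/def2-TZVP//B3LYP-D3(BJ)/def2-SVP in the gas phase that comes to 31.1 kcal/mol. Does the height of the barrier hang on the functional? The calculation gives a barrier in electronic energy above the minimum at the reactant end of the path at B3LYP-D3(BJ)/def2-SVP in the gas phase that comes to 50.1 kcal/mol. A second functional gives a barrier in electronic energy above the minimum at the reactant end of the path at M06-2X/def2-TZVP//B3LYP-D3(BJ)/def2-SVP in the gas phase that comes to 51.4 kcal/mol. The third gives a barrier in electronic energy above the minimum at the reactant end of the path at ωB97M-V/def2-TZVP//B3LYP-D3(BJ)/def2-SVP in the gas phase that comes to 51.2 kcal/mol. On the barrier, the blind forecast of 58.0 kcal/mol for the barrier in electronic energy above the minimum at the reactant end of the path at ωB97M-V/def2-TZVP//B3LYP-D3(BJ)/def2-SVP in the gas phase was 6.8 kcal/mol too high.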